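`C[C:6]#[C:2]C.c1coc([S:4][OH:3])c1>>C/[CH:6]=[C:2](\C)[S@@:4](c1ccco1)=[O:3]`

`C[C:6]#[C:2]C.Fc1c(F)c(F)c([S:4][OH:3])c(F)c1F>>C/[CH:6]=[C:2](\C)[S@:4](c1c(F)c(F)c(F)c(F)c1F)=[O:3]`

The two reactions shown share their class: either one, taken from left to right as drawn, is a syn addition of a sulfenic acid to an alkyne over five centres, giving the vinyl sulfoxide.

Both reactions start from the same alkyne, `C[C:6]#[C:2]C`, a four-carbon chain in which C2 and C6 are the triple-bonded pair and each carries one methyl group. The second molecule on the left-hand side is a sulfenic acid: O3 carries H3 and is bonded to S4, and S4 carries a ring. The 2-furyl member uses `OSc1ccco1`; the pentafluorophenyl member uses `OSc1c(F)c(F)c(F)c(F)c1F`. On the right-hand side of each reaction stands a single molecule, the vinyl sulfoxide: `C/C=C(\C)[S@](=O)c1ccco1` in the 2-furyl member and `C/C=C(\C)[S@@](=O)c1c(F)c(F)c(F)c(F)c1F` in the pentafluorophenyl member.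

The right-hand side has two new bonds in both reactions, C6-H3 and C2-S4, and O3-H3 is gone. C6-C2, a triple bond on the left-hand side, is drawn as a double bond on the right-hand side. S4-O3 is drawn single on the left-hand side and double on the right-hand side.

The one group that is changed is the ring on S4. In the 2-furyl member it is a five-membered ring holding one oxygen, bonded to S4 through the ring carbon next to that oxygen. In the pentafluorophenyl member it is a six-carbon ring with one carbon bonded to S4 and a fluorine on each of the other five. On both sides of both reactions this group stands directly on S4, an atom whose bonds change.

Either member's reaction energy is a difference between the separate, relaxed molecules of the two sides: right-hand side less left-hand side; at neither level is a structure relaxed again: reactants and products stand as optimised at B3LYP-D3(BJ)/def2-SVP; only the level changes; the reaction energies stay electronic and in the gas phase; lower means more negative or less positive, and a lower member is named only where the two differ by more than 1.0 kcal/mol.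

Taken at B3LYP/def2-SVP, the reaction energy is -9.6 kcal/mol in the 2-furyl member's case and -10.7 kcal/mol in the pentafluorophenyl member's: the pentafluorophenyl member is lower in reaction energy by 1.1 kcal/mol.

At B3LYP-D3(BJ)/def2-SVP, -17.4 kcal/mol is computed as the reaction energy of the 2-furyl member, -19.3 kcal/mol as that of the pentafluorophenyl member: a difference of 1.9 kcal/mol, and the pentafluorophenyl member lies lower.

On paper, the pentafluorophenyl member's reaction forwards and the 2-furyl member's backwards add up to an exchange, whose energy is the pentafluorophenyl member's reaction energy less the 2-furyl member's.

The shifts from B3LYP/def2-SVP to B3LYP-D3(BJ)/def2-SVP are -7.8 kcal/mol (the 2-furyl member) and -8.6 kcal/mol (the pentafluorophenyl member); the difference between the two changes by 0.8 kcal/mol, from -1.1 kcal/mol to -1.9 kcal/mol.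

In this class, where 217 pairs of 172 reactions are counted, the median shift of a reaction energy is 6.9 kcal/mol in size, the median change of a difference 0.4 kcal/mol; eight in ten differences change by 0.9 kcal/mol or less; a lower member can be named at B3LYP/def2-SVP in 141 pairs: at B3LYP-D3(BJ)/def2-SVP the same member is lower in 129, the other in none, and the call is too close in 12; this pair is part of that count.

If a further pair from the class is to be judged, take the difference at B3LYP-D3(BJ)/def2-SVP to be its value at B3LYP/def2-SVP: within 0.9 kcal/mol of that value eight times out of ten; the ranking is kept in 129 of 141 ranked pairs; the 0.4 kcal/mol of a difference compares with 6.9 kcal/mol for a reaction energy on its own: at least double; the 0.9 kcal/mol reflects how the differences scatter, not how accurate either level is.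

The rule, applied to this pair, misses by 0.8 kcal/mol, within the 0.9 kcal/mol allowed; at B3LYP/def2-SVP as at B3LYP-D3(BJ)/def2-SVP, the lower reaction energy belongs to the pentafluorophenyl member.

How often such an estimate holds was counted on some computed cases of the class; for further cases it may hold less often.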